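We put the structure on the board: `C(=O)(c1c([n:2][c:8](o1)[N:5]1[CH2:4][C@H:1]([CH3:7])[CH2:6][CH2:9][CH2:3]1)C(F)(F)F)Nc1cnc(cc1)N1CCC(COc2cc(C(O)=O)ccc2)CC1`. We start at the carboxylic acid on the benzene ring and walk through the ether oxygen and a methylene to an outer piperidine, whose nitrogen carries a pyridine; an amide then links that pyridine to an oxazole bearing a trifluoromethyl group, and at C8, between the ring oxygen and N2, we reach N5. No bond forms or breaks: this is a piperidine ring passing out of its chair. We trace that ring as C1-C4-N5-C3-C9-C6, with the methyl C7 attached at C1. OrbMol v2 (a neural network potential) provided both geometries and energies.

The forecaster saw N5 bonded directly to C8 of an electron-poor oxazole and reasoned that its lone pair delocalised into that ring, leaving N5 almost planar. That flattening, the forecaster argued, removed some of the torsional strain a fully pyramidal amine faced in the half-chair-like region, which put the barrier a little below that of cyclohexane. The methyl C7 looked free to stay pseudo-equatorial in a twist form, adding only a minor penalty from gauche or flagpole-like contacts. The methylenes C3 and C4 pressed against N2 and the ring oxygen, but the forecaster judged that strain already present at the start and little changed along the path. The acid, ether, outer piperidine and amide counted as spectators. The twist-boat was placed a little under its cyclohexane counterpart, as the flattened nitrogen eased the eclipsing, and the remainder of the barrier went to the reverse step.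

In the chair, C7 on C1 is equatorial. From the chair the ring goes over to a boat-like form. In the chair the angle sum at N5 is about 355°, at the top of the barrier 359°, in the boat-like form about 355°. The departure from flat about N5-C8 is about 0° at the top of the barrier. The total pucker of the ring reads 0.60 Å at the top of the barrier, against 0.55 Å in the chair and 0.74 Å in the boat-like form. The potential aims to copy ωB97M-V with def2-TZVPD. We now turn from the geometry to the energies. Energies are gas-phase electronic energy, counted from the starting minimum. We read off a 6.6 kcal/mol barrier. The path started from one initial conformer. For the barrier the forecast came to 10.0 kcal/mol, 3.4 kcal/mol too high. The second minimum sits 4.4 kcal/mol above the first, and that leaves us with a return barrier of 2.2 kcal/mol. For end minus start the forecast was 5.0 kcal/mol, 0.6 kcal/mol too high. Other ways out of this chair, and the other chair, were not computed.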